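In `C[c:8]1[n:4][n:9][cH:11][n:5][n:3]1.CS[C:10]#[CH:6]>>CS[C:10]1=[CH:6][C@H:11]2[N:9]=[N:4][C@:8]1(C)[N:3]=[N:5]2`, C8-C10 and C11-C6 have to be made and no bond has to be broken outright: what changes at the reacting atoms, and how far does the step's barrier move between two calculations?

As drawn, from left to right, this step is a Diels-Alder reaction of an azine with an alkyne.

The azine `C[c:8]1[n:4][n:9][cH:11][n:5][n:3]1` is a six-membered ring of four nitrogen atoms and two carbon atoms, running C8, N4, N9, C11, N5, N3. C8 carries a methyl group and C11 a hydrogen. In the alkyne `CS[C:10]#[CH:6]`, C10 bears a methylthio group through its sulfur and C6 bears a hydrogen. Two bonds form: C8-C10 joins the methyl-bearing ring carbon to the sulfur-bearing alkyne carbon, and C11-C6 joins the two hydrogen-bearing carbons. C10-C6 drops to a double bond. C8-N3, C8-N4, N5-C11 and N9-C11 each drop to a single bond. N3-N5 rises to a double bond, and so does N4-N9. The product `CS[C:10]1=[CH:6][C@H:11]2[N:9]=[N:4][C@:8]1(C)[N:3]=[N:5]2` is a bicycle with C8 and C11 as bridgeheads, linked by three bridges of two atoms each. C8 now bears the methyl group, N3, N4 and C10; C11 bears its hydrogen, N5, N9 and C6.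

Geometries from B3LYP-D3(BJ)/def2-SVP; on them electronic energies in the gas phase, barriers from the separated molecules.

13.3 kcal/mol at B3LYP-D3(BJ)/def2-SVP, 16.1 kcal/mol at B3LYP-D3(BJ)/def2-TZVP: this step's barrier moves by +2.8 kcal/mol between the two.

In its class the 182 steps computed alike have a median move of +3.0 kcal/mol; the middle eight tenths reach from +2.5 kcal/mol to +4.0 kcal/mol: this step lies inside that span.

For a next step computed alike, put the B3LYP-D3(BJ)/def2-TZVP barrier at the B3LYP-D3(BJ)/def2-SVP barrier plus the class's median, allowance 1.0 kcal/mol: eight of ten or more of the steps counted came within the allowance.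

Taken as it is, this step's barrier at B3LYP-D3(BJ)/def2-SVP misses the one at B3LYP-D3(BJ)/def2-TZVP by 2.8 kcal/mol; the sum with the median, 16.3 kcal/mol, is 0.2 kcal/mol off, within the allowance.

This step is itself among the 182 steps counted.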